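The groups on the reacting atoms can be read off the drawing: `CC(=O)[CH:2]=[N+:1]=[N-:3].C[C:6]#[C:8]c1ccco1>>CC(=O)[C@H:2]1[N:1]=[N:3][C:6](C)=[C:8]1c1ccco1`. Partner A is `CC(=O)[CH:2]=[N+:1]=[N-:3]`, which bears N1, C2 and N3, and partner B is `C[C:6]#[C:8]c1ccco1`, which bears C6 and C8. An acetyl group and one hydrogen sit on C2, which is joined to N1, and N1 is joined to the terminal N3. In the other molecule, a methyl group sits on C6 and a furan ring sits on C8. The step drawn here, read from left to right, is a 1,3-dipolar cycloaddition of a diazo compound to an alkyne. Two bonds form, C2-C8 and N3-C6, and a five-membered ring closes. In the drawing, C2-N1 drops to a single bond and C8-C6 drops to a double bond.

The forecaster reasoned that the acetyl group would withdraw electron density from partner A and lower its frontier orbitals. It reasoned that the furyl ring would raise the occupied orbital of partner B. The forecaster judged that the main interaction would be donation from the alkyne into the empty orbital of the dipole. It pictured the largest lobe of that orbital on N3. It thought that the occupied orbital of the alkyne would be polarized toward C6. The forecaster concluded that N3-C6 would be shorter and further along than C2-C8 at the transition state. It argued that the alkyne would have to bend. The forecaster assumed that the furyl and acetyl groups would have to twist out of full conjugation on the way to the barrier.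

At the transition state, the reacting atoms form a ring of five atoms. Its shape is s-trans: the carbonyl oxygen lies on the side of its bond to C2 away from the double bond C2-N1. How long are the forming bonds at this point? The optimised structure has C2-C8 at 2.27 Å and N3-C6 at 2.19 Å at the transition state. The forecast of 2.40 Å for C2-C8 was 0.13 Å too long, which counts as a hit. The forecast of 2.25 Å for N3-C6 was 0.06 Å too long, which counts as a hit. The closed ring has a C2-C8 distance of 1.50 Å at the product end of the path and an N3-C6 distance of 1.42 Å.

How far has each bond come? Here, the charges are IAO charges and the bond orders are of Wiberg's kind, in the IAO basis, at B3LYP-D3(BJ)/def2-SVP. The bond order of C2-C8 at the transition state, 0.29, and that of N3-C6, 0.30, are about the same. C2-C8 has made 29% of its change in bond order at the transition state, and N3-C6 has made 27% of its change in bond order. The pair comes with a synchronicity of 0.97 at the transition state. As for the relative progress of the two bonds, the blind forecast that N3-C6 would be further along than C2-C8 at the transition state stays open: the calculation does not settle it. Within the old framework, the calculation shows a bond order of 1.27 for C2-N1 at the transition state, a bond order of 2.36 for C8-C6 and a bond order of 2.26 for N1-N3. The two forming bonds have made 28% of their change in bond order on average, and the transition state is early. In the calculation, the path runs in one stage. Charge also passes between the molecules: partner A has given up 0.05 e of charge at the transition state, and partner B has taken up 0.05 e of charge at the transition state.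

Energies come next, and unless the sentence names something else, read every energy as electronic energy with zero-point energy at ωB97M-V/def2-TZVP on geometries from B3LYP-D3(BJ)/def2-SVP in the gas phase and every barrier as measured from the separated molecules. What does bending each partner into shape cost? The electronic distortion energy of partner B at B3LYP-D3(BJ)/def2-SVP in the gas phase, 12.5 kcal/mol, is smaller than that of partner A, 21.0 kcal/mol. The two bent molecules then meet with an electronic interaction energy of -18.4 kcal/mol between the two distorted partners at the transition state at B3LYP-D3(BJ)/def2-SVP in the gas phase. How high is the step? The calculation arrives at a barrier of 19.9 kcal/mol at ωB97M-V/def2-TZVP//B3LYP-D3(BJ)/def2-SVP in the gas phase, in electronic energy with zero-point energy, above the separated molecules. The blind forecast of 21.5 kcal/mol for the barrier in electronic energy with zero-point energy above the separated molecules at ωB97M-V/def2-TZVP//B3LYP-D3(BJ)/def2-SVP in the gas phase was 1.6 kcal/mol too high, which counts as a hit. The step ends at a -47.4 kcal/mol reaction energy at ωB97M-V/def2-TZVP//B3LYP-D3(BJ)/def2-SVP in the gas phase, in electronic energy with zero-point energy, between the separate, relaxed molecules of the two sides.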